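The bonds to make and break can be read by their labels from the drawing: `C[Si](C)(C)[c:9]1[cH:7][cH:5]oc(=O)[cH:6]1.Br[C:8]#[CH:2]>>C[Si](C)(C)[C:9]1=[CH:7][C@@H:5]2OC(=O)[C@H:6]1[CH:2]=[C:8]2Br`. The step drawn here, read from left to right, is a Diels-Alder reaction of a 2-pyrone with an alkyne. Two bonds form, C6-C2 and C5-C8, and no bond breaks outright. On the left stand `C[Si](C)(C)[c:9]1[cH:7][cH:5]oc(=O)[cH:6]1`, a pyrone with a trimethylsilyl group on C9, and `[CH:2]#[C:8]Br`, bromoacetylene, in which C2-C8 is a triple bond. On the right stands one molecule, `C[Si](C)(C)[C:9]1=[CH:7][C@@H:5]2OC(=O)[C@H:6]1[CH:2]=[C:8]2Br`, a bicyclic lactone: a six-membered carbon ring spanned by a bridge made of the ring oxygen and the carbonyl carbon. With the pyrone written in localised bonds, C6-C9 drops to a single bond and C7-C5 drops to a single bond, while C9-C7 rises to a double bond. C2-C8 is a double bond in the product. The new bonds pair C8, which carries the bromine, with C5, which carries the ring oxygen, and C2, which carries a hydrogen, with C6, which stands next to the carbonyl carbon. In the product C5 and C6 are the two bridgehead carbons, each carrying a hydrogen and each drawn with defined stereochemistry. All energies are electronic energies in the gas phase; by reaction energy is meant the difference between the separate, relaxed molecules of the two sides; the geometries come from B3LYP-D3(BJ)/def2-SVP and stay the same at both levels. This step's reaction energy is -42.7 kcal/mol at M06-2X/def2-TZVP and -47.8 kcal/mol at ωB97M-V/def2-TZVP: a shift of -5.1 kcal/mol. Among the 389 steps counted for this class, the same change of level shifts the reaction energy by -4.9 kcal/mol in the median, by -5.9 kcal/mol to -4.3 kcal/mol in eight of ten; this step, one of those counted, lies inside that span. As to a further step of the class, take 4.9 kcal/mol off the value at M06-2X/def2-TZVP, and the result estimates that step's reaction energy at ωB97M-V/def2-TZVP, with a margin of 1.0 kcal/mol, as far as that span reaches from the median; that margin is on the change of level alone. On this step: -42.7 kcal/mol less 4.9 kcal/mol gives -47.6 kcal/mol; the calculation at ωB97M-V/def2-TZVP has -47.8 kcal/mol; the difference, 0.2 kcal/mol, is inside the margin.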